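A forecaster looking at this step had the structures before it: `C[N:4](C)C.C[CH:6](C)[Cl:9]>>C[N+:4](C)(C)[CH:6](C)C.[Cl-:9]`. The step drawn here, read from left to right, is a Menshutkin reaction (an amine with an alkyl halide). Partner A is `C[N:4](C)C`, which bears N4, and partner B is `C[CH:6](C)[Cl:9]`, which bears C6 and Cl9. The forecaster also knew the bonds that change, the level and the medium, and it had no number of any kind from the calculation. The drawing itself shows N4 bearing three methyl groups and C6 bearing two methyl groups and Cl9. N4-C6 forms and C6-Cl9 breaks, N4 ends with a formal positive charge, and Cl9 leaves as chloride.

The forecaster reasoned that creating charge would carry an intrinsic cost and that the polar medium would offset part of it. It expected the two methyl groups on C6 and the three on N4 to push the barrier upward. It judged that this pair would need a barrier above that of a primary halide with a small amine. The forecaster inferred a single figure for the barrier from those two terms. The forecaster pictured chlorine as a soft leaving group that would depart over a long distance. It expected C6-Cl9 to be stretched well beyond its normal length at the transition state. It expected N4-C6 to be the shorter of the two and still noticeably longer than the final bond. It thought the methyl groups on C6 and N4 would keep the nitrogen somewhat farther away than in an unsubstituted case. The forecaster assumed that bond making and bond breaking would be about equally advanced at the transition state. It concluded that the transition state would be central.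

For the energies that come next, the level is B3LYP-D3(BJ)/def2-TZVP//B3LYP-D3(BJ)/ma-def2-SVP (with p functions on hydrogen) in a conductor-like polarizable continuum model of acetonitrile and the energies are given in free energy (low modes after Grimme, 1 M), unless something else is named; a barrier is counted from the complex of the two partners; the geometries were optimised in that medium too. The calculation finds a barrier of 15.0 kcal/mol in free energy (low modes after Grimme, 1 M) above the complex of the two partners at B3LYP-D3(BJ)/def2-TZVP//B3LYP-D3(BJ)/ma-def2-SVP (with p functions on hydrogen) in a conductor-like polarizable continuum model of acetonitrile. The blind forecast of 29.0 kcal/mol for the barrier in free energy (low modes after Grimme, 1 M) above the complex of the two partners at B3LYP-D3(BJ)/def2-TZVP//B3LYP-D3(BJ)/ma-def2-SVP (with p functions on hydrogen) in a conductor-like polarizable continuum model of acetonitrile lies 14.0 kcal/mol over the calculated value. Beyond the saddle point the path ends with a reaction energy in free energy (low modes after Grimme, 1 M) between the minima at the two ends of the path at B3LYP-D3(BJ)/def2-TZVP//B3LYP-D3(BJ)/ma-def2-SVP (with p functions on hydrogen) in a conductor-like polarizable continuum model of acetonitrile that comes to -13.8 kcal/mol. The path runs in one stage, with a single imaginary frequency of 321i cm-1 at the saddle point.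

Now the forming bond. The optimised structures give an N4-C6 distance of 1.55 Å at the product end of the path, set against an N4-C6 distance of 2.47 Å at the transition state. The forecast of 2.15 Å for N4-C6 is 0.32 Å shorter than the calculated value. On the side of the leaving chlorine, the path starts from a C6-Cl9 distance of 1.87 Å at the reactant end of the path and reaches a C6-Cl9 distance of 2.44 Å at the transition state. The forecast of 2.45 Å for C6-Cl9 is 0.01 Å longer than the calculated value and counts as a hit.

The extent of change in these two bonds needs a scheme of its own: the charges are IAO charges and the bond orders are of Wiberg's kind, in the IAO basis, at B3LYP-D3(BJ)/ma-def2-SVP (with p functions on hydrogen). The path opens with -0.24 e on N4 at the reactant end of the path and -0.23 e on Cl9. Next come -0.18 e on N4 at the transition state and -0.69 e on Cl9. Partner A has given up 0.19 e of charge at the transition state, and partner B has taken up 0.19 e of charge at the transition state. The bonds themselves show N4-C6 with a bond order of 0.21 at the transition state and C6-Cl9 with a bond order of 0.40. N4-C6 stands at 24% of its change in bond order, and C6-Cl9 stands at 56% of its change in bond order. Bond breaking is thus further along than bond making, whereas the forecaster had expected the two to be about equally advanced. On average the two forming and breaking bonds stand at 40% of their change in bond order. The blind forecast that the transition state would be central does not hold: the saddle point is early.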